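`N/[C:3](=[NH+:1]/[CH2-:7])[C@@H:2](N)[CH3:8]`

A ring of five reacting atoms, N1, C3, C2, C8 and C7, stands at the saddle point of this step: `N/[C:3](=[NH+:1]/[CH2-:7])[C@@H:2](N)[CH3:8]>>N/[C:3]([NH:1][CH2:7][CH3:8])=[CH:2]\N`.

This step is classed by the bonds that change in it: a carbon-carbon bond forms, a carbon-carbon bond breaks, a carbon-carbon single bond becomes a double bond and a carbon-nitrogen double bond becomes a single bond; the other members are steps that start from one molecule, taken from a public data set and computed anew, that share this pattern. Membership goes by the changing bonds and by which of them share an atom, not by what else the molecule bears; the largest member has 9 non-hydrogen atoms.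

What is the reactant? It is the molecule `[CH2-:7]/[NH+:1]=[C:3](/N)[C@H:2]([CH3:8])N`. Its carbon C3 bears an amino group, a double bond to N1 and a single bond to C2. N1 bears one hydrogen and a formal positive charge, and it is bonded to C7, a methylene end with a formal negative charge. C2 is a stereocentre bearing a hydrogen, a second amino group and the methyl carbon C8.

Which bonds change? C7-C8 forms and C8-C2 breaks: the methyl carbon C8 is bonded to C2 on the reactant side and to C7 on the product side. C3-C2 rises to a double bond, and N1-C3 drops to a single bond.

What does the product bear? The product `[CH3:8][CH2:7][NH:1]/[C:3](N)=[CH:2]/N` carries no formal charge. N1 bears a hydrogen and an ethyl group built from C7 and C8. C3 bears its amino group and N1, and C2 bears a hydrogen and its amino group.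

B3LYP-D3(BJ)/def2-SVP, gas phase, for energies, geometries and harmonic frequencies alike; in this class one molecule passes through the saddle point, and both barriers count from the minimum at the reactant end of the path. Vibrations keep half a quantum each even at absolute zero: the zero-point energy; its change on the way to the saddle point goes into the barrier. This step's barrier: 39.6 kcal/mol in electronic energy, 38.0 kcal/mol with zero-point energy; the correction is -1.6 kcal/mol. 35 steps counted for the class: a median correction of -2.0 kcal/mol, four in five between -2.3 kcal/mol and -0.6 kcal/mol; this step's correction lies inside that range. The rule to carry over: electronic barrier less 2.0 kcal/mol gives the barrier with zero-point energy, within 1.4 kcal/mol for at least four in five counted steps. The rule's answer for this step is 37.6 kcal/mol, the calculated barrier 38.0 kcal/mol; they part by 0.4 kcal/mol: inside the margin.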